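Look first at what is drawn. The reactant `[OH:3][CH:10]1[CH:7]=[CH:5][NH:4][CH:8]=[N:9]1` is a six-membered ring. Walk round it with me: N9 is double-bonded to C8, C8 is joined to N4, and N4 carries a hydrogen. N4 is joined to C5, C5 is double-bonded to C7, and C7 is joined to C10. C10 closes the ring back to N9 and bears the hydroxyl group through O3.

What must happen to reach the products? C10-C7 breaks and N4-C5 breaks. That frees the two-carbon unit C5 and C7 as `[CH:5]#[CH:7]`, in which C5-C7 rises to a triple bond. The remaining four ring atoms stay joined as the open chain `[H]/[N:4]=[CH:8]/[N:9]=[CH:10]\[OH:3]`, which still carries the hydroxyl group on C10. In the drawings N4-C8 rises to a double bond, C8-N9 drops to a single bond, and C10-N9 rises to a double bond. You can also see that no hydrogen changes its place.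

What would one expect from these structures alone? The forecaster reasoned that the barrier is the cost of stretching two single bonds while the double bonds rearrange. It expected the new triple bond and the conjugated chain to repay only part of that cost. The forecaster thought the nitrogen atoms and the hydroxyl group would ease the fragmentation somewhat, so it expected the climb to be tempered from that of an all-carbon ring. The forecaster pictured the lone pair on N4 pushing toward C8 and N9, with the oxygen lone pair expected to support C10 as its bond to C7 lengthens. The forecaster concluded that C10-C7 would give way before N4-C5. It expected a single transition state with no intermediate. The forecaster judged that both breaking bonds should be stretched at the saddle point, and it guessed a central position for it.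

Now follow the path itself. Two conventions before any number. On energies: unless something else is named, an energy here is an electronic energy at B3LYP-D3(BJ)/def2-SVP in the gas phase, and a barrier is counted from the minimum at the reactant end of the path. On bonds: the bond orders are of Wiberg's kind, in the IAO basis.

Where do the two breaking bonds stand on the way up? Keep your eye on the ring carbon that bears the hydroxyl group and on the ring nitrogen that bears the hydrogen: at 24% of the stretch of the path in which the bonds change the electronic energy at B3LYP-D3(BJ)/def2-SVP in the gas phase is 42.0 kcal/mol above the minimum at the reactant end of the path, with C10-C7 at 1.78 Å (bond order 0.83), N4-C5 at 1.72 Å (0.88).

How high is the top? The calculation finds a 74.0 kcal/mol barrier in electronic energy above the minimum at the reactant end of the path at B3LYP-D3(BJ)/def2-SVP in the gas phase. On the same geometries, the second method yields a 76.3 kcal/mol barrier in electronic energy above the minimum at the reactant end of the path at ωB97M-V/def2-TZVP//B3LYP-D3(BJ)/def2-SVP in the gas phase. The blind forecast of 52.0 kcal/mol for the barrier in electronic energy above the minimum at the reactant end of the path at B3LYP-D3(BJ)/def2-SVP in the gas phase was 22.0 kcal/mol too low.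

Where on the path does that top sit? The blind forecast that the transition state would be central does not hold: judged by how far the bond changes have come, the transition state is late.

Now look at the far end, where the two-carbon fragment has moved away from the chain: at 99% of the stretch of the path in which the bonds change the electronic energy at B3LYP-D3(BJ)/def2-SVP in the gas phase is 59.5 kcal/mol above the minimum at the reactant end of the path, with C10-C7 at 2.56 Å (bond order 0.05), N4-C5 at 2.47 Å (0.06).

How many stages does the journey have? On that count, the blind forecast that the path would run in one stage holds: the path runs in one stage.

And which of the two bonds goes before the other? As for the sequence, the forecast that C10-C7 would change before N4-C5 along the path stays open: the calculation does not settle it.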